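`[H]/N=[CH:3]\[C:7](=[C:6](/O)C(=O)O)[NH2:2]`

C6-C3 is the bond to make and C7-C3 the bond to break, and you can read both from the reaction as drawn: `[H]/N=[CH:3]\[C:7](=[C:6](/O)C(=O)O)[NH2:2]>>[H]/N=[CH:3]\[C:6](O)(C(=O)O)[C-:7]=[NH2+:2]`. The steps of its class are taken from two public data sets and computed anew: those in which the same pattern of bonds between the same elements forms, breaks and changes in order. What is the reactant? Start at C7, which carries three things: the amino group with N2, a double bond to C6 and a single bond to C3. C3 is the carbon of an imine: it bears one hydrogen and a double bond to a nitrogen that has a hydrogen of its own. C6 carries a hydroxyl group and a carboxylic acid group, so one carbon-carbon double bond holds both the amino group and the hydroxyl group, and you find no ring and no formal charge in the reactant as drawn. How many labelled atoms take part? Four: C3, C6, C7 and N2. What has to happen at C3? The imine carbon lets go of C7 and takes up C6, and it keeps its hydrogen and its imine nitrogen. Two other bonds change in the same step: C6-C7 drops to a single bond and C7-N2 rises to a double bond. The hydroxyl group and the carboxylic acid group stay on C6 throughout. What shape do the reacting atoms take at the saddle point? C3, C6 and C7 form a ring of three atoms there, and the C7-N2 bond lies outside it. And what is new in the product? C6 now has four single bonds, to the hydroxyl group, the carboxylic acid group, C3 and C7. C7 now has two neighbours, C6 and N2, and a formal negative charge, while N2 keeps its two hydrogens and has a formal positive charge. Counted from the minimum at the reactant end of the path: electronic energies, gas phase, geometries from B3LYP-D3(BJ)/def2-SVP throughout. 63.0 kcal/mol at B3LYP/def2-SVP, 62.7 kcal/mol at B3LYP-D3(BJ)/def2-SVP: this step's barrier moves by -0.3 kcal/mol between the two. In its class, 116 steps computed alike, the same change comes to -0.1 kcal/mol in the median and to between -0.6 kcal/mol and +0.3 kcal/mol in eight of ten: this step lies inside that span. Between B3LYP/def2-SVP and B3LYP-D3(BJ)/def2-SVP the class's median move is small, -0.1 kcal/mol: on a next step of this class computed alike it is the allowance that counts: 0.5 kcal/mol around the barrier at B3LYP/def2-SVP with the median added, as in eight of ten or more of these steps. For this step the sum is 62.9 kcal/mol and the barrier at B3LYP-D3(BJ)/def2-SVP 62.7 kcal/mol: 0.2 kcal/mol apart, within the allowance; taken as it is, the barrier at B3LYP/def2-SVP misses that at B3LYP-D3(BJ)/def2-SVP by 0.3 kcal/mol; this step is itself among the 116 steps counted.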